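`Brc1ccc([S@:6]([S:3][CH3:2])=[O:8])cc1>>[CH2:2]=[S:3].Brc1ccc([S:6][OH:8])cc1`

`FC(F)[S@@:6]([S:3][CH3:2])=[O:8]>>[CH2:2]=[S:3].FC(F)[S:6][OH:8]`

Taken from left to right as drawn, the one reaction is a syn elimination of a thiosulfinate over five centres, giving a thiocarbonyl compound and a sulfenic acid and so is the other.

Common to the 4-bromophenyl member and the difluoromethyl member is the chain of atoms on the left-hand side: C2, a methyl carbon bearing H2, is bonded to S3, S3 is bonded to S6, and S6 is bonded to O8. Each left-hand side is a single molecule, and each right-hand side consists of two molecules. One of these, common to both members, is the thiocarbonyl compound, a methylene end at C2 joined to S3. The other is the sulfenic acid, in which S6 is bonded to O8 and O8 to the former H2. In both members the H2-O8 bond forms, H2-C2 breaks and S3-S6 breaks. C2-S3 rises to a double bond. S6-O8 is drawn double on the left-hand side and single on the right-hand side. The one group changed from member to member is the 4-bromophenyl group of the one and the difluoromethyl group of the other. On both sides of each reaction this group stands directly on S6, an atom whose bonds change.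

Lower means further towards the negative; at 1.0 kcal/mol or less apart, two reaction energies are too close to call; either member's reaction energy is a difference between the separate, relaxed molecules of the two sides: right-hand side less left-hand side; the four numbers rest on the structures optimised in the gas phase; only the medium changes; the reaction energies stay electronic and at B3LYP-D3(BJ)/def2-SVP.

The reaction energies in the gas phase are 20.7 kcal/mol (the 4-bromophenyl member) and 17.4 kcal/mol (the difluoromethyl member): the difluoromethyl member is lower in reaction energy by 3.3 kcal/mol.

For the reaction energy in a conductor-like polarizable continuum model of toluene the calculation returns 19.5 kcal/mol for the 4-bromophenyl member and 16.7 kcal/mol for the difluoromethyl member: the difluoromethyl member is lower in reaction energy by 2.8 kcal/mol.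

Run the difluoromethyl member's reaction forwards and the 4-bromophenyl member's backwards, on paper: the energy of that exchange is the difluoromethyl member's reaction energy less the 4-bromophenyl member's.

The shifts from the gas phase to the conductor-like model of toluene are -1.2 kcal/mol (the 4-bromophenyl member) and -0.7 kcal/mol (the difluoromethyl member); the difference was -3.3 kcal/mol and becomes -2.8 kcal/mol: a change of 0.5 kcal/mol.

For this class the count runs over 64 pairs, which draw on 51 reactions: by size, reaction energies shift by 1.2 kcal/mol in the median and differences change by 0.2 kcal/mol; eight in ten differences change by no more than 0.7 kcal/mol; for the 52 pairs that can be ranked in the gas phase, the ranking in the conductor-like model of toluene is the same in 49, reversed in none and too close to call in 3; that count includes this pair.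

Given a further pair from this class, carry the difference in the gas phase over unchanged; eight times out of ten the difference in the conductor-like model of toluene lies within 0.7 kcal/mol of that; of the 52 ranked pairs the ranking survives in 49; the 0.2 kcal/mol of a difference compares with 1.2 kcal/mol for a reaction energy on its own: at least double; the accuracy of the continuum model is not what these counts test.

Held against that rule, this pair's difference changes by 0.5 kcal/mol, within the rule's 0.7 kcal/mol; the difluoromethyl member stays the lower member, in the gas phase and in the conductor-like model of toluene.

How often such an estimate holds was counted on some computed cases of the class; for further cases it may hold less often.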